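`CC(=O)[C:6]1=[CH:8][CH2:9]N(C)[CH2:4]1`

Start with the five-membered ring as drawn. The nitrogen carries a methyl group and sits between the two saturated ring carbons, C9 and C4. C9 carries the named hydrogen H9, and C4 carries H4. C6 is next to C4 and carries the acetyl group, and its double bond runs to C8, the neighbour of C9. The step as drawn is `CC(=O)[C:6]1=[CH:8][CH2:9]N(C)[CH2:4]1>>CC(=O)[c:6]1[cH:8][cH:9]n(C)[cH:4]1.[H][H]`. As drawn, from left to right, this step is a loss of dihydrogen from a five-membered ring (a 1,4-elimination across the ring). H9-H4 forms, and H9-C9 and C4-H4 break. C9-C8 and C6-C4 gain double-bond character, and C6-C8 drops in bond order.

The forecaster reasoned that stretching H9-C9 and C4-H4 while forming H9-H4 would be costly. It expected the gain of an aromatic ring to ease that cost only modestly. The forecaster thought the acetyl group would lend a little extra help to the transition state. For the overall energy, the forecaster reasoned that the new aromatic ring would push the step downhill. It expected the swap of H9-C9 and C4-H4 for H9-H4 to outweigh that push and leave the step slightly uphill.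

Now for the height of the pass. Unless something else is named, an energy here is an electronic energy at ωB97M-V/def2-TZVP on geometries from B3LYP-D3(BJ)/def2-SVP in the gas phase, and a barrier is counted from the reactant at its lowest located minimum. The calculation places this step at a 47.2 kcal/mol barrier in electronic energy above the reactant at its lowest located minimum at ωB97M-V/def2-TZVP//B3LYP-D3(BJ)/def2-SVP in the gas phase. The blind forecast of 42.0 kcal/mol for the barrier in electronic energy above the reactant at its lowest located minimum at ωB97M-V/def2-TZVP//B3LYP-D3(BJ)/def2-SVP in the gas phase was 5.2 kcal/mol too low.

That figure is the bare electronic one, and a chemist planning a reaction will want the others beside it. Next on the ladder comes a 42.7 kcal/mol barrier in electronic energy with zero-point energy above the reactant at its lowest located minimum at ωB97M-V/def2-TZVP//B3LYP-D3(BJ)/def2-SVP in the gas phase. One rung on stands a 42.2 kcal/mol barrier in enthalpy above the reactant at its lowest located minimum at ωB97M-V/def2-TZVP//B3LYP-D3(BJ)/def2-SVP in the gas phase. The free energy of activation is the free-energy difference between the transition state and the reactant, the quantity that fixes the rate of a step. For this ring the calculation has a 43.2 kcal/mol barrier in free energy (harmonic, 1 atm) above the reactant at its lowest located minimum at ωB97M-V/def2-TZVP//B3LYP-D3(BJ)/def2-SVP in the gas phase. A different handling of the low modes gives a 43.1 kcal/mol barrier in free energy (low modes after Grimme, 1 atm) above the reactant at its lowest located minimum at ωB97M-V/def2-TZVP//B3LYP-D3(BJ)/def2-SVP in the gas phase. The switch of standard state, applied to each of these, gives a 43.2 kcal/mol barrier in free energy (harmonic, 1 M) above the reactant at its lowest located minimum at ωB97M-V/def2-TZVP//B3LYP-D3(BJ)/def2-SVP in the gas phase and a 43.1 kcal/mol barrier in free energy (low modes after Grimme, 1 M) above the reactant at its lowest located minimum at ωB97M-V/def2-TZVP//B3LYP-D3(BJ)/def2-SVP in the gas phase.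

There is also the question of where the count begins. Only one molecule goes in on the left, so there are no partners to separate. The minimum at the reactant end of the path is a starting point of its own. Counted from there, the step shows a 47.2 kcal/mol barrier in electronic energy above the minimum at the reactant end of the path at ωB97M-V/def2-TZVP//B3LYP-D3(BJ)/def2-SVP in the gas phase.

Last comes where the step leads. The path closes with a reaction energy in electronic energy between the minima at the two ends of the path at ωB97M-V/def2-TZVP//B3LYP-D3(BJ)/def2-SVP in the gas phase that comes to 2.5 kcal/mol. A second method gives a reaction energy in electronic energy between the minima at the two ends of the path at B3LYP-D3(BJ)/def2-SVP in the gas phase that comes to 0.6 kcal/mol. The two sides also show a reaction energy in electronic energy between the separate, relaxed molecules of the two sides at ωB97M-V/def2-TZVP//B3LYP-D3(BJ)/def2-SVP in the gas phase that comes to 3.9 kcal/mol. The blind forecast of 1.0 kcal/mol for the reaction energy in electronic energy between the separate, relaxed molecules of the two sides at ωB97M-V/def2-TZVP//B3LYP-D3(BJ)/def2-SVP in the gas phase was 2.9 kcal/mol too low.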